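`N[c:1]1[cH:5][cH:8][nH:2][c:4]1O`

The bonds of this step change within a ring of three atoms at the saddle point: C1, C5 and the hydrogen H5 that passes between them. In the reactant `N[c:1]1[cH:5][cH:8][nH:2][c:4]1O` H5 stands on C5, a ring carbon next to C1, and C1 bears the amino group. In the product `N[C@@H:1]1[C-:5]=[CH:8][NH:2][C+:4]1O` the same hydrogen stands on C1. C5-H5 breaks and C1-H5 forms, a shift of hydrogen between two neighbouring carbons of the five-membered ring. As drawn, the product carries a negative formal charge on C5, which has given up its hydrogen, and a positive formal charge on C4, the carbon that bears the hydroxy group and is joined to N2. C1 now has four single bonds and is a stereocentre.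

The saddle point and the minima on both sides of it were optimised at B3LYP-D3(BJ)/def2-SVP in the gas phase; every other level discussed below is a single point on those geometries. Two questions are open for this case. How high is the barrier for moving H5 across, and how much does the number move when the level changes?

On the convention: unless something else is named, an energy here is an electronic energy at B3LYP-D3(BJ)/def2-SVP in the gas phase, and a barrier is counted from the minimum at the reactant end of the path. For the hydrogen shift the calculation gives an 81.2 kcal/mol barrier in electronic energy above the minimum at the reactant end of the path at B3LYP-D3(BJ)/def2-SVP in the gas phase. The energy of the charged product is the companion question, and the calculation gives a reaction energy of 69.7 kcal/mol in electronic energy between the minima at the two ends of the path at B3LYP-D3(BJ)/def2-SVP in the gas phase.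

The nearest level by name is the same one with its dispersion term removed. There the calculation gives an 81.2 kcal/mol barrier in electronic energy above the minimum at the reactant end of the path at B3LYP/def2-SVP//B3LYP-D3(BJ)/def2-SVP in the gas phase. Stated as a shift, at B3LYP-D3(BJ)/def2-SVP, in electronic energy, the D3(BJ) dispersion term moves the barrier, counted from the minimum at the reactant end of the path, by 0.0 kcal/mol, which counts as about the same. Between the two ends of the path this level yields a reaction energy of 70.1 kcal/mol in electronic energy between the minima at the two ends of the path at B3LYP/def2-SVP//B3LYP-D3(BJ)/def2-SVP in the gas phase.

The remaining level differs in both parts of its name. For the climb to the saddle point the calculation gives a 79.3 kcal/mol barrier in electronic energy above the minimum at the reactant end of the path at ωB97M-V/def2-TZVP//B3LYP-D3(BJ)/def2-SVP in the gas phase, and for the product it gives a reaction energy of 66.6 kcal/mol in electronic energy between the minima at the two ends of the path at ωB97M-V/def2-TZVP//B3LYP-D3(BJ)/def2-SVP in the gas phase. Set against the geometry's own level, going from B3LYP-D3(BJ)/def2-SVP to ωB97M-V/def2-TZVP//B3LYP-D3(BJ)/def2-SVP, in electronic energy in the gas phase, lowers the barrier, counted from the minimum at the reactant end of the path, by 1.8 kcal/mol.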